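`FC(F)(F)/[CH:8]=[CH:9]/[CH:4]=[CH2:1].N#C/[CH:7]=[CH:2]\C#N`

Notes on one change in a cycloaddition. Both reactions use the same partner, `N#C/[CH:7]=[CH:2]\C#N`, with one cyano group on C7 and one on C2. Both use a diene chain running C8, C9, C4, C1, with double bonds at C9-C8 and C1-C4. The bond changes are the same in both as well. C1-C7 forms and C8-C2 forms, and C1, C4, C9, C8, C2 and C7 close into a six-membered ring. C4 and C9 end up joined by the ring's one double bond: C4-C9 rises to a double bond. C1-C4 drops to a single bond, C9-C8 drops to a single bond and C7-C2 drops to a single bond. In both members the reacting atoms form a ring of six atoms at the transition state, and the shape is exo.

The one difference is the group on C8: trifluoromethyl in the diene `[CH2:1]=[CH:4]/[CH:9]=[CH:8]/C(F)(F)F`, methyl in the diene `[CH2:1]=[CH:4]/[CH:9]=[CH:8]/C`. That group stands directly on an atom that gains a bond. C8 is one end of the new bond C8-C2. C1, the diene's other reacting end, carries two hydrogens and no group. In the product the group sits on a ring carbon next to C2, and C2 bears a cyano group.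

Open questions. How high is the barrier in each member? How do the two new bonds stand at each transition state? What charge sits on C8, and on C2 across from it? Where does the step end?

The barrier comes before anything else, and what follows is electronic energy at ωB97M-V/def2-TZVP on geometries from B3LYP-D3(BJ)/def2-SVP in the gas phase wherever nothing else is named, with each barrier counted from the separated molecules. Between the pair, from the methyl member to the trifluoromethyl member the barrier in electronic energy above the separated molecules at ωB97M-V/def2-TZVP//B3LYP-D3(BJ)/def2-SVP in the gas phase goes up by 4.7 kcal/mol, from 16.0 kcal/mol to 20.7 kcal/mol.

Now the transition states, where charges are IAO charges and bond orders are Wiberg bond orders in the IAO basis, at B3LYP-D3(BJ)/def2-SVP. As for their position on the path, the transition state is early in both members. The bond to ask about is C8-C2, with C1-C7 beside it. In the trifluoromethyl member, how do these two stand? The calculation finds that C1-C7 and C8-C2 are about equally far along at the transition state of the trifluoromethyl member. Across the pair, the two members are about the same in the mean share of their change in bond order that the two forming bonds have made, the charge on C1, the charge on C7 and the synchronicity, all at the transition state.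

Next, the two atoms of the bond at the group. On the carbon bearing the group, the charge on C8 at the transition state of the trifluoromethyl member, -0.17 e, is more negative than that at the transition state of the methyl member, -0.06 e. Across from it on the partner, the charge on C2 at the transition state of the methyl member, -0.19 e, is more negative than that at the transition state of the trifluoromethyl member, -0.16 e.

Where does each reaction end up? In the computed energies, the reaction energy in electronic energy between the separate, relaxed molecules of the two sides at ωB97M-V/def2-TZVP//B3LYP-D3(BJ)/def2-SVP in the gas phase for the methyl member, -48.5 kcal/mol, and that for the trifluoromethyl member, -48.0 kcal/mol, are about the same.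

One more look at the two barriers: the barrier in electronic energy above the separated molecules at B3LYP-D3(BJ)/def2-SVP in the gas phase for the methyl member, 10.1 kcal/mol, is lower than that for the trifluoromethyl member, 14.2 kcal/mol.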